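In `c1n[cH:9][n:1][n:4][cH:3]1` the two ring carbons C3 and C9 each carry a hydrogen and no other group. They are separated by the bonded nitrogens N4 and N1 on one side of the six-membered ring, and by a ring carbon and a ring nitrogen on the other. In `COc1cccc(C[C:7]#[CH:6])c1` the terminal alkyne carbon C6 carries a hydrogen, and C7 carries a methylene group that links it to a benzene ring with a methoxy group in the meta position. The whole step is drawn as `c1n[cH:9][n:1][n:4][cH:3]1.COc1cccc(C[C:7]#[CH:6])c1>>COc1cccc(C[c:7]2[cH:3]cn[cH:9][cH:6]2)c1.[N:4]#[N:1]`. Reading the two sides against each other, C3-C7 forms and C9-C6 forms, while C3-N4 breaks and N1-C9 breaks. N4 and N1 leave as dinitrogen. The new six-membered ring is a pyridine, with the methylene group on C7 and the remaining ring nitrogen opposite C7.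

As drawn, from left to right, this step is a Diels-Alder reaction of a triazine or pyridazine with an alkyne in which dinitrogen leaves in the same kinetic step. From the saddle point the path followed at this level leads down to the aromatic ring and dinitrogen; at the bicyclic adduct's geometry, far below the saddle point, it crosses a nearly flat shelf, falling only a little, without stopping at a minimum: on this path cycloaddition and loss of dinitrogen are one step.

How high does the saddle point of this step stand above the separated molecules? How far does that figure differ from one level to another, and what reaction energy belongs to each level? The saddle point and the minima on both sides were optimised at B3LYP-D3(BJ)/def2-SVP, and every other level named here is a single point on those geometries. Throughout, the level is B3LYP-D3(BJ)/def2-SVP in the gas phase, the energies are given in electronic energy and a barrier is counted from the separated molecules, unless something else is named.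

For the geometry's own level, the calculation gives a 16.0 kcal/mol barrier in electronic energy above the separated molecules at B3LYP-D3(BJ)/def2-SVP in the gas phase. The first single point yields a 25.9 kcal/mol barrier in electronic energy above the separated molecules at B3LYP/6-31G(d)//B3LYP-D3(BJ)/def2-SVP in the gas phase. The second returns a 19.6 kcal/mol barrier in electronic energy above the separated molecules at B3LYP-D3(BJ)/def2-TZVP//B3LYP-D3(BJ)/def2-SVP in the gas phase. A third single point brings a 16.6 kcal/mol barrier in electronic energy above the separated molecules at M06-2X/6-31G(d)//B3LYP-D3(BJ)/def2-SVP in the gas phase. The fourth assigns the step a 19.3 kcal/mol barrier in electronic energy above the separated molecules at ωB97X-D/def2-SVP//B3LYP-D3(BJ)/def2-SVP in the gas phase. The fifth and final one yields a 20.1 kcal/mol barrier in electronic energy above the separated molecules at ωB97M-V/def2-TZVP//B3LYP-D3(BJ)/def2-SVP in the gas phase.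

Now the two sides of the step, taken in the same order of levels. The computed values begin with a -100.9 kcal/mol reaction energy in electronic energy between the separate, relaxed molecules of the two sides at B3LYP-D3(BJ)/def2-SVP in the gas phase and a -97.1 kcal/mol reaction energy in electronic energy between the separate, relaxed molecules of the two sides at B3LYP/6-31G(d)//B3LYP-D3(BJ)/def2-SVP in the gas phase. Next come a -99.8 kcal/mol reaction energy in electronic energy between the separate, relaxed molecules of the two sides at B3LYP-D3(BJ)/def2-TZVP//B3LYP-D3(BJ)/def2-SVP in the gas phase and a -102.4 kcal/mol reaction energy in electronic energy between the separate, relaxed molecules of the two sides at M06-2X/6-31G(d)//B3LYP-D3(BJ)/def2-SVP in the gas phase. The series closes with a -103.0 kcal/mol reaction energy in electronic energy between the separate, relaxed molecules of the two sides at ωB97X-D/def2-SVP//B3LYP-D3(BJ)/def2-SVP in the gas phase and a -102.5 kcal/mol reaction energy in electronic energy between the separate, relaxed molecules of the two sides at ωB97M-V/def2-TZVP//B3LYP-D3(BJ)/def2-SVP in the gas phase.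

That leaves the shift of each barrier against the geometry's own level. To begin with, from B3LYP-D3(BJ)/def2-SVP to B3LYP/6-31G(d)//B3LYP-D3(BJ)/def2-SVP the barrier, counted from the separated molecules, rises by 9.9 kcal/mol; both barriers are in electronic energy in the gas phase. Next, from B3LYP-D3(BJ)/def2-SVP to B3LYP-D3(BJ)/def2-TZVP//B3LYP-D3(BJ)/def2-SVP the barrier, counted from the separated molecules, rises by 3.6 kcal/mol; both barriers are in electronic energy in the gas phase. Turning to the third single point, from B3LYP-D3(BJ)/def2-SVP to M06-2X/6-31G(d)//B3LYP-D3(BJ)/def2-SVP the barrier, counted from the separated molecules, moves by 0.6 kcal/mol: the two values count as about the same; both barriers are in electronic energy in the gas phase. For the fourth, from B3LYP-D3(BJ)/def2-SVP to ωB97X-D/def2-SVP//B3LYP-D3(BJ)/def2-SVP the barrier, counted from the separated molecules, rises by 3.3 kcal/mol; both barriers are in electronic energy in the gas phase. Finally, from B3LYP-D3(BJ)/def2-SVP to ωB97M-V/def2-TZVP//B3LYP-D3(BJ)/def2-SVP the barrier, counted from the separated molecules, rises by 4.1 kcal/mol; both barriers are in electronic energy in the gas phase.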